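In `COc1ccccc1[S@@:3]([CH2:9][CH:1]=[CH2:8])=[O:6]>>COc1ccccc1[S:3][O:6][CH2:8][CH:1]=[CH2:9]`, C8-O6 forms and C9-S3 breaks, and the allyl group passes from sulfur to oxygen, its point of attachment shifting from one end carbon to the other. The reactant is an allyl aryl sulfoxide with a stereogenic sulfur: S3 carries the oxygen O6, drawn doubly bonded, the methylene carbon C9 of the allyl group, and a benzene ring. That ring bears a methoxy group on the carbon ortho to the one attached to S3. The allyl part has no substituent: C9 is a methylene joined to sulfur, C1 is the middle carbon with one hydrogen, and C8 is a terminal methylene double-bonded to C1. The five atoms S3, O6, C8, C1 and C9 make up the ring of the transition state. Along the path, C8-C1 drops to a single bond, C1-C9 rises to a double bond, and S3-O6 drops to a single bond. In the product, a sulfenate ester, S3 bears O6 and the aryl ring, O6 links S3 to C8, and C9 is now a terminal methylene.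

32 reactions that we have computed ourselves make up a card (a summary in numbers, counted over reactions of one class) of this reaction's class: each is, as drawn, a [2,3]-sigmatropic rearrangement of an allylic sulfoxide or selenoxide (the Mislow-Evans type); all of them start from an allyl methyl sulfoxide with a group on the middle carbon or an (E) group on the far end carbon of the allyl part, or a sulfoxide with an unsubstituted allyl group and a carbon group other than methyl on sulfur; their size: 11 to 15 non-hydrogen atoms in all. Electronic energies throughout, at ωB97M-V/def2-TZVP//B3LYP-D3(BJ)/def2-SVP in the gas phase; barriers are measured from the minimum at the reactant end of the path. The card's barriers have a median of 24.4 kcal/mol; eight of ten lie between 23.0 kcal/mol and 26.3 kcal/mol. Tried on its own members, each left out in turn, the median of the others misses the calculated barrier by 1.3 kcal/mol on the mean; 81% of these estimates lie within two kcal/mol. For this reaction the estimate, the median of the other members, is 24.3 kcal/mol. The calculation on this reaction itself puts the barrier at 24.5 kcal/mol. Against the card's middle eight tenths this barrier lies inside the span. 0.2 kcal/mol too low: so the estimate came out, a miss smaller than the card's mean error of 1.3 kcal/mol. At the saddle point, for C8-O6 the card's middle eight tenths run from 2.03 Å to 2.13 Å, the card's estimate is 2.06 Å, the calculated length 2.08 Å; for C9-S3 the card's middle eight tenths run from 2.44 Å to 2.61 Å, the card's estimate is 2.48 Å, the calculated length 2.50 Å.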